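At the reactant end of the path stand two separate molecules, the carbene `F[C]F` and the cyclic ketone `CC1=CCCCC1=O`. The reaction as drawn, with labels on the reacting atoms, is `F[C:8]F.C[C:1]1=[CH:9]CCCC1=O>>C[C@@:1]12C(=O)CCC[C@@H:9]1[C:8]2(F)F`. The carbene carbon, C8, carries two fluorine atoms. The ketone has a six-membered ring of carbon atoms, and three methylene groups belong to that ring. In the ring, C1 and C9 are joined by the double bond C1-C9. C1 carries a methyl group and is bonded directly to the carbonyl carbon. C9 carries a single hydrogen and is bonded to a methylene group of the ring. The right-hand structure shows C8 bonded to both C1 and C9: C8-C1 and C8-C9 are the two bonds that form, and C1-C9 drops to a single bond. C8 keeps its two fluorine atoms, C1 keeps its methyl group, and the carbonyl group stays in place. The product holds a three-membered ring fused to the six-membered ring. C1 and C9 are the two atoms shared by these rings.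

The step drawn here, read from left to right, is an addition of a singlet carbene to an alkene (cyclopropanation).

The atoms to follow from here are C8, C1 and C9, and the bonds to follow are C8-C1 and C8-C9. By bond order is meant the Wiberg bond order in the IAO basis, by charge the IAO charge. The level is B3LYP-D3(BJ)/def2-SVP in the gas phase, the energies are given in electronic energy and a barrier is counted from the complex of the two partners, unless something else is named. For C8 and its distances to C1 and C9, the point at 3% of the stretch of the path in which the bonds change has an electronic energy at B3LYP-D3(BJ)/def2-SVP in the gas phase of 1.9 kcal/mol above the complex of the two partners, with 2.86 Å for C8-C1 (bond order 0.07), 2.54 Å for C8-C9 (0.09).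

Where on the path does the transition state lie? The transition state is reached at 38% of the stretch of the path in which the bonds change. What distances does C8 have to C1 and C9 there? The point at 38% of the stretch of the path in which the bonds change has an electronic energy at B3LYP-D3(BJ)/def2-SVP in the gas phase of 6.6 kcal/mol above the complex of the two partners, with 2.52 Å for C8-C1 (bond order 0.30), 1.98 Å for C8-C9 (0.45). How high is the barrier? The calculation finds a barrier that comes to 6.6 kcal/mol above the complex of the two partners, in electronic energy at B3LYP-D3(BJ)/def2-SVP in the gas phase. Beside it stands a barrier that comes to 12.8 kcal/mol above the complex of the two partners, in electronic energy at ωB97M-V/def2-TZVP//B3LYP-D3(BJ)/def2-SVP in the gas phase. How far have the bond changes come on average at the transition state? Judged by how far the bond changes have come at the transition state, 38% on average (under 40% early, over 60% late), the transition state is early; the per cent of the stretch says where it lies on the way, which is another measure.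

Do C8-C1 and C8-C9 change together or one after the other? Along the path C8-C9 changes before C8-C1. By what point has each of the two bonds made half of its change? C8-C9 has made half of its change by 40% of the stretch of the path in which the bonds change, and C8-C1 has made half of its change by 56% of that stretch. The path runs in one stage.

The next point again concerns C8, C1 and C9: the point at 51% of the stretch of the path in which the bonds change has an electronic energy at B3LYP-D3(BJ)/def2-SVP in the gas phase of 4.1 kcal/mol above the complex of the two partners, with 2.39 Å for C8-C1 (bond order 0.43), 1.76 Å for C8-C9 (0.70). At 51% of that stretch the path is not yet at its end: the energy there lies 49.0 kcal/mol above the minimum at the product end of the path. The step has a reaction energy that comes to -44.9 kcal/mol between the minima at the two ends of the path, in electronic energy at B3LYP-D3(BJ)/def2-SVP in the gas phase.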